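`FC(F)(F)[C:3](=[O:4])[CH-:5][N+:1]#[C:8]c1ccc(Cl)cc1`

C8-O4 is the bond we have to make, the one new link in `FC(F)(F)[C:3](=[O:4])[CH-:5][N+:1]#[C:8]c1ccc(Cl)cc1>>FC(F)(F)[c:3]1[o:4][c:8](-c2ccc(Cl)cc2)[n:1][cH:5]1`. As drawn, from left to right, this step is a ring closure of a C-acyl nitrile ylide to an oxazole. Nothing in the drawing breaks outright; what else changes is bond order along the chain of atoms. C3-O4 drops to a single bond, C5-C3 rises to a double bond, and C8-N1, drawn triple on the left, is drawn double on the right.

Let us go round the board and see what stands where. C8 carries the chlorophenyl ring, and N1 carries the formal plus charge. C5 carries the formal minus charge and one hydrogen. C3 carries the trifluoromethyl group and, as its carbonyl oxygen, O4. The product is a five-membered ring.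

Let us fix our terms: the bond orders are of Wiberg's kind, in the IAO basis and the charges are IAO charges, at B3LYP-D3(BJ)/def2-SVP. Now we can put our questions. How wide is the gap between O4 and C8 at the saddle point, and how far has the new bond come there? What are the other bonds of the chain doing at that moment? Do the charges on C8 and O4 shift as the two atoms meet? How high is the climb, and where does the step end?

The saddle point has a single imaginary frequency of 119i cm-1. The optimised structure there has C8-O4 at 2.48 Å at the transition state, and the finished ring has C8-O4 at 1.36 Å at the product end of the path. On the way to the ring we read C8-O4 with a bond order of 0.18 at the transition state, and C8-O4 has made 10% of its change in bond order. Along the chain we find C5-C3 with a bond order of 1.29, C8-N1 with a bond order of 2.24 and C3-O4 with a bond order of 1.58.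

For the closing atoms, the calculation has a charge of 0.19 e on C8 at the reactant end of the path and a charge of 0.24 e on C8 at the transition state. At the oxygen end we have a charge of -0.47 e on O4 at the reactant end of the path and a charge of -0.48 e on O4 at the transition state. The transition state is early.

Now the height of the climb. What follows is free energy (low modes after Grimme, 1 M) at ωB97M-V/def2-TZVP on geometries from B3LYP-D3(BJ)/def2-SVP in the gas phase, with each barrier counted from the reactant at its lowest located minimum, wherever nothing else is named. For this ring closure we get a barrier of 1.4 kcal/mol in free energy (low modes after Grimme, 1 M) above the reactant at its lowest located minimum at ωB97M-V/def2-TZVP//B3LYP-D3(BJ)/def2-SVP in the gas phase. Does a continuum around the molecule move that height? The barrier, counted from the reactant at its lowest located minimum, rises by 2.3 kcal/mol on the way from the gas phase into the SMD (solvation model based on density) continuum model of acetonitrile, at B3LYP-D3(BJ)/def2-SVP, in electronic energy. The barrier, counted from the reactant at its lowest located minimum, rises by 1.4 kcal/mol on the way from the gas phase into the SMD (solvation model based on density) continuum model of toluene, at B3LYP-D3(BJ)/def2-SVP, in electronic energy. The step closes at a reaction energy of -44.0 kcal/mol in free energy (low modes after Grimme, 1 M) between the reactant and the product, each at its lowest located minimum at ωB97M-V/def2-TZVP//B3LYP-D3(BJ)/def2-SVP in the gas phase.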